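`C1CC1[N+:5](=[CH2:4])[O-:1].C[C:8](CO)=[CH2:9]`

Student: If the hydroxymethyl group on C8 of the alkene is replaced by a trifluoromethyl group, what happens to this cycloaddition?

Tutor: That swap is the single change, so let us begin there. The hydroxymethyl alkene is `C=C(C)CO`, and the trifluoromethyl alkene is `C=C(C)C(F)(F)F`. Both meet the same dipole, `[CH2:4]=[N+:5]([O-:1])C1CC1`, with its cyclopropyl ring on N5. Here is the hydroxymethyl reaction with its reacting atoms labelled: `C1CC1[N+:5](=[CH2:4])[O-:1].C[C:8](CO)=[CH2:9]>>C[C@:8]1(CO)[CH2:4][N:5](C2CC2)[O:1][CH2:9]1`.

Read the drawing atom by atom. The dipole offers C4 and O1, and the alkene offers C8 and C9. Two bonds form, C4-C8 and O1-C9, and a ring of five atoms closes. C4-N5 drops to a single bond, and C8-C9 drops to a single bond as well. The varied group sits directly on C8, an atom that gains a bond, and the methyl group shares that carbon in both members. C9, the methylene end of the alkene, stands next to it.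

That leaves three questions. What does the swap do to the barrier? What happens at each of the two new bonds? Where does each reaction end?

Begin with the energy. Unless something else is named, barriers are counted from the separated molecules and given in electronic energy, in the gas phase, at ωB97M-V/def2-TZVP//B3LYP-D3(BJ)/def2-SVP. In the calculation, going from the trifluoromethyl member to the hydroxymethyl member raises the barrier in electronic energy above the separated molecules at ωB97M-V/def2-TZVP//B3LYP-D3(BJ)/def2-SVP in the gas phase by 3.8 kcal/mol, from 11.8 kcal/mol to 15.6 kcal/mol.

Now look at the two transition states. The group stands on C8, and the bond to examine next is C4-C8. In the optimised structures, C4-C8 at the transition state of the trifluoromethyl member, 2.15 Å, is longer than that bond at the transition state of the hydroxymethyl member, 2.10 Å. Then cross to the other end of the alkene, where O1-C9 is forming. As computed, O1-C9 at the transition state of the hydroxymethyl member, 2.12 Å, is longer than that bond at the transition state of the trifluoromethyl member, 2.03 Å.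

Distances are one measure of progress, and bond orders are another. Here by bond order is meant the Wiberg bond order in the IAO basis, at B3LYP-D3(BJ)/def2-SVP. How far have the new bonds come? The mean share of their change in bond order that the two forming bonds have made at the transition state of the trifluoromethyl member, 42%, and that at the transition state of the hydroxymethyl member, 42%, are about the same. And where does each transition state lie along the path? The transition state is central in both members.

How evenly do the two new bonds change? The optimised structures show a synchronicity of 0.99 at the transition state of the trifluoromethyl member and a synchronicity of 0.94 at the transition state of the hydroxymethyl member. Within the trifluoromethyl member, at the transition state of the trifluoromethyl member, O1-C9 and C4-C8 are about equally far along.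

Both reactions end in a ring of five atoms, with the varied group still on C8. The reaction energy in electronic energy between the separate, relaxed molecules of the two sides at ωB97M-V/def2-TZVP//B3LYP-D3(BJ)/def2-SVP in the gas phase for the trifluoromethyl member, -35.2 kcal/mol, and that for the hydroxymethyl member, -35.6 kcal/mol, are about the same.

Does the barrier go along with the O1-C9 distance in this pair?

In this pair the lower barrier in electronic energy above the separated molecules at ωB97M-V/def2-TZVP//B3LYP-D3(BJ)/def2-SVP in the gas phase goes with the shorter O1-C9 distance at the transition state.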